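Student: How much does the barrier of this step depend on the kind of calculation, and what allowance does a next step of its kind need?

Tutor: The groups on the reacting atoms can be read straight off the drawing, `N#CC[N:3]=[N+:8]=[N-:9].CC[C:7]#[C:6]C>>CC[c:7]1[n:3](CC#N)[n:8][n:9][c:6]1C`. The step drawn here, read from left to right, is a 1,3-dipolar cycloaddition of an azide to an alkyne. The azide `N#CC[N:3]=[N+:8]=[N-:9]` is a chain of three nitrogens, N3, N8 and N9, drawn with a formal positive charge on N8 and a formal negative charge on N9. N3, at one end of the chain, carries a methylene group, and that methylene carries the cyano group. The alkyne `C[C:6]#[C:7]CC` has its triple bond between C7 and C6, with an ethyl group on C7 and a methyl group on C6. Two bonds form, each from an end of the azide chain to a carbon of the triple bond: N3-C7 and N9-C6. The product `CC[c:7]1[c:6](C)[n:9][n:8][n:3]1CC#N` holds a new five-membered triazole ring, closed by these two bonds. C7 now carries N3 along with its ethyl group, and C6 carries N9 along with its methyl group.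

Gas phase, electronic energies, barriers from the complex of the two partners; the geometries come from B3LYP-D3(BJ)/def2-SVP. +1.8 kcal/mol: by so much this step's barrier moves from B3LYP-D3(BJ)/def2-SVP, 19.2 kcal/mol, to B3LYP-D3(BJ)/def2-TZVP, 21.0 kcal/mol. Over 34 steps of the class, computed alike, that change has a median of +2.0 kcal/mol; its middle eight tenths run from +1.6 kcal/mol to +2.3 kcal/mol: this step lies inside that span. The barrier at B3LYP-D3(BJ)/def2-TZVP of a next step computed alike is estimated by its barrier at B3LYP-D3(BJ)/def2-SVP with the class's median added, give or take 0.4 kcal/mol: of the steps counted, eight of ten or more bear that out. On this step itself the barrier at B3LYP-D3(BJ)/def2-SVP lies 1.8 kcal/mol from the one at B3LYP-D3(BJ)/def2-TZVP; the median added brings it to 21.2 kcal/mol, 0.2 kcal/mol away: within the allowance. This step is one of the 34 steps counted.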